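In `C[Si](C)(C)C/[C:1]([CH:5]=[CH2:6])=[CH:4]/[CH:7]=[C:2]=O>>C[Si](C)(C)C[C:1]1=[CH:5][CH2:6][C:2](=O)[CH:7]=[CH:4]1`, the reacting carbon C2 is the central carbon of a ketene, double-bonded to oxygen and to C7, and the reacting carbon C6 is the methylene end of a vinyl group on C1. The step drawn here, read from left to right, is a six-electron ring closure of a dienylketene to a cyclohexa-2,4-dienone. The reactant is an open chain of six carbons, running C6, C5, C1, C4, C7, C2, with double bonds at C5-C6, C1-C4 and C2-C7. C1 also bears a trimethylsilylmethyl group, and C4, C5 and C7 each bear one hydrogen. Across C1-C4, the vinyl group and C7 stand cis as drawn, with the trimethylsilylmethyl group trans to C7. The new bond C2-C6 closes a six-membered carbon ring, in which C2 is a ketone carbon bonded to oxygen, C7 and C6, and C6 is a methylene carbon bonded to C2 and C5. Each of C2-C7, C1-C4 and C5-C6 drops to a single bond, and each of C4-C7 and C1-C5 rises to a double bond. Both barriers are electronic energies in the gas phase, counted from the reactant at its lowest located minimum, on geometries from B3LYP-D3(BJ)/def2-SVP. This step's barrier is 15.1 kcal/mol at M06-2X/def2-TZVP and 14.2 kcal/mol at ωB97M-V/def2-TZVP: it moves by -0.9 kcal/mol. Its class, 115 steps computed alike, has a median of -0.7 kcal/mol for that change, with eight of ten from -1.1 kcal/mol to -0.4 kcal/mol: this step lies inside that span. The rule to carry over to a next step of this class computed alike: barrier at M06-2X/def2-TZVP plus the class's median gives the barrier at ωB97M-V/def2-TZVP, within 0.4 kcal/mol for eight of ten or more of the steps counted. For this step the sum of 15.1 kcal/mol and the median is 14.4 kcal/mol; the barrier at ωB97M-V/def2-TZVP is 14.2 kcal/mol, 0.2 kcal/mol away, within the allowance; without the median the distance is 0.9 kcal/mol. This step is itself among the 115 steps counted.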